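Start with the drawing, because everything you need for the first step of the reasoning is in it: `CC(C)/[CH:9]=[S+:5]/[O-:1].COC(=O)[CH:2]=[CH2:8]>>COC(=O)[C@@H:2]1[O:1][S:5][C@@H:9](C(C)C)[CH2:8]1`. What sits on the reacting atoms? C9 carries an isopropyl group and one hydrogen and is double-bonded to S5, and S5 holds O1. In the alkene, C2 carries the methyl ester group, while C8 is a bare methylene end. As drawn, from left to right, this step is a 1,3-dipolar cycloaddition of a sulfine (a thiocarbonyl oxide) to an alkene. Which bonds must change? Two bonds form, C9-C8 and O1-C2, while C9-S5 and C8-C2 each drop to a single bond. The product is a five-membered ring of O1, S5, C9, C8 and C2. At the transition state the reacting atoms form a ring of five atoms, and the path is exo, with the ester carbonyl group s-cis to the reacting C8-C2 double bond.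

What might you guess from this alone? The forecaster pictured the sulfine as a moderately reactive dipole, and it expected an activated step without strong polarization. For the overall energy, the forecaster reasoned that a weak carbon-sulfur pi bond and the alkene pi bond would be traded for a carbon-carbon and a carbon-oxygen sigma bond. It expected the ring and the weak sulfur-oxygen single bond to cost something, and it concluded that the step should still release energy on balance.

So how high is the barrier? First the convention: energies are given in electronic energy at ωB97M-V/def2-TZVP//B3LYP-D3(BJ)/def2-SVP in the gas phase, unless something else is named, and a barrier is counted from the separated molecules. The calculation arrives at a 16.6 kcal/mol barrier in electronic energy above the separated molecules at ωB97M-V/def2-TZVP//B3LYP-D3(BJ)/def2-SVP in the gas phase. The blind forecast of 15.0 kcal/mol for the barrier in electronic energy above the separated molecules at ωB97M-V/def2-TZVP//B3LYP-D3(BJ)/def2-SVP in the gas phase lies 1.6 kcal/mol under the calculated value and counts as a hit.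

Now keep the saddle point and change the kind of energy. Next comes an 18.1 kcal/mol barrier in electronic energy with zero-point energy above the separated molecules at ωB97M-V/def2-TZVP//B3LYP-D3(BJ)/def2-SVP in the gas phase. One rung on, you find a 17.5 kcal/mol barrier in enthalpy above the separated molecules at ωB97M-V/def2-TZVP//B3LYP-D3(BJ)/def2-SVP in the gas phase. The climb then continues to a 31.3 kcal/mol barrier in free energy (harmonic, 1 atm) above the separated molecules at ωB97M-V/def2-TZVP//B3LYP-D3(BJ)/def2-SVP in the gas phase. Beside it stands a 32.1 kcal/mol barrier in free energy (low modes after Grimme, 1 atm) above the separated molecules at ωB97M-V/def2-TZVP//B3LYP-D3(BJ)/def2-SVP in the gas phase.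

What is a standard state? It is the reference concentration at which a free energy is quoted, for a dissolved species a fixed molarity. On that scale you have a 29.4 kcal/mol barrier in free energy (harmonic, 1 M) above the separated molecules at ωB97M-V/def2-TZVP//B3LYP-D3(BJ)/def2-SVP in the gas phase. Its partner is a 30.2 kcal/mol barrier in free energy (low modes after Grimme, 1 M) above the separated molecules at ωB97M-V/def2-TZVP//B3LYP-D3(BJ)/def2-SVP in the gas phase.

And the level of theory? Keep the geometries and swap the method: on the geometries optimised at B3LYP-D3(BJ)/def2-SVP, the saddle point's and those of the minima on both sides, the barrier in electronic energy above the separated molecules in the gas phase comes to 4.6 kcal/mol at B3LYP-D3(BJ)/def2-SVP, 13.9 kcal/mol at B3LYP-D3(BJ)/def2-TZVP, 16.2 kcal/mol at M06-2X/def2-TZVP, 13.0 kcal/mol at ωB97X-D/6-311+G(d,p) and 16.6 kcal/mol at ωB97M-V/def2-TZVP. Take the geometry's own level as the reference: in electronic energy in the gas phase, the change from B3LYP-D3(BJ)/def2-SVP to B3LYP-D3(BJ)/def2-TZVP//B3LYP-D3(BJ)/def2-SVP raises the barrier, counted from the separated molecules, by 9.3 kcal/mol. In electronic energy in the gas phase, the change from B3LYP-D3(BJ)/def2-SVP to M06-2X/def2-TZVP//B3LYP-D3(BJ)/def2-SVP raises the barrier, counted from the separated molecules, by 11.6 kcal/mol. Likewise, in electronic energy in the gas phase, the change from B3LYP-D3(BJ)/def2-SVP to ωB97X-D/6-311+G(d,p)//B3LYP-D3(BJ)/def2-SVP raises the barrier, counted from the separated molecules, by 8.4 kcal/mol.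

Where does the step lead? The path ends with a reaction energy in electronic energy between the minima at the two ends of the path at B3LYP-D3(BJ)/def2-SVP in the gas phase that comes to -32.9 kcal/mol. You also have a reaction energy in electronic energy between the minima at the two ends of the path at ωB97M-V/def2-TZVP//B3LYP-D3(BJ)/def2-SVP in the gas phase that comes to -28.2 kcal/mol. Last stands a reaction energy in electronic energy between the separate, relaxed molecules of the two sides at ωB97M-V/def2-TZVP//B3LYP-D3(BJ)/def2-SVP in the gas phase that comes to -34.3 kcal/mol. The blind forecast of -27.0 kcal/mol for the reaction energy in electronic energy between the separate, relaxed molecules of the two sides at ωB97M-V/def2-TZVP//B3LYP-D3(BJ)/def2-SVP in the gas phase lies 7.3 kcal/mol over the calculated value.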